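Trust nothing that the drawing does not show, and start with the drawing: `C/[N+:4]([O-:7])=[CH:9]/c1ccc(Cl)cc1.C[C:1]#[C:5]Br>>C[N:4]1[O:7][C:1](C)=[C:5](Br)[C@@H:9]1c1ccc(Cl)cc1`. On the left, N4 carries a methyl group and the formal positive charge, and it is double-bonded to C9. O7, with the formal negative charge, hangs on N4. C9 bears one hydrogen and the chlorophenyl ring, with the chlorine para to C9. The partner is a short chain: C1 carries a methyl group, C5 carries the bromine, and a triple bond joins them. The right-hand side shows a five-membered ring. Its members run N4, O7, C1, C5, C9 and back to N4. Two bonds form: C9-C5 and O7-C1. So the bromine ends up on the carbon joined to C9, and the methyl-bearing C1 ends up joined to O7. C9-N4 drops to a single bond. C1-C5 is drawn as a double bond in the product. The drawing keeps N4 joined to O7 on both sides, and neither formal charge remains on the right. C9 is the one stereocentre drawn in the product, and the chlorophenyl ring stays on it.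

As drawn, from left to right, this step is a 1,3-dipolar cycloaddition of a nitrone to an alkyne.

Nothing in these drawings says how long a bond is at any moment, or what any of this costs, so the calculation has to supply both. Here the level is B3LYP-D3(BJ)/def2-SVP in the gas phase, energies are told in electronic energy and a barrier is measured from the complex of the two partners, save where something else is named. The bond orders are of Wiberg's kind, in the IAO basis and the charges are IAO charges.

The atoms to watch are C9 and C5, then O7 and C1. What separates each pair at the opening of the stretch in which the bonds change? 1% into the stretch of the path in which the bonds change, the electronic energy at B3LYP-D3(BJ)/def2-SVP in the gas phase stands at 9.7 kcal/mol above the complex of the two partners; C9-C5 is 2.70 Å long (bond order 0.05), O7-C1 is 2.49 Å long (0.06).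

The path runs in one stage. Where, then, does the transition state sit? The transition state is reached at 40% of the stretch of the path in which the bonds change. How high does that saddle point stand? The calculation gives a barrier of 18.7 kcal/mol at B3LYP-D3(BJ)/def2-SVP in the gas phase, in electronic energy, above the complex of the two partners. Beside it stands a barrier of 20.8 kcal/mol at ωB97M-V/def2-TZVP//B3LYP-D3(BJ)/def2-SVP in the gas phase, in electronic energy, above the complex of the two partners.

How far have the bond changes come at that saddle point? Judged by how far the bond changes have come at the transition state, 30% on average (under 40% early, over 60% late), the transition state is early; the per cent of the stretch says where it lies on the way, which is another measure.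

C9 and C5 are the pair to check again, with O7 and C1: what do these two contacts look like further along the stretch? 49% into the stretch of the path in which the bonds change, the electronic energy at B3LYP-D3(BJ)/def2-SVP in the gas phase stands at 17.4 kcal/mol above the complex of the two partners; C9-C5 is 2.11 Å long (bond order 0.44), O7-C1 is 2.02 Å long (0.41). From the point at 49% of that stretch the energy has 57.2 kcal/mol yet to fall to the minimum at the product end of the path. The calculation assigns the step a -39.8 kcal/mol reaction energy at B3LYP-D3(BJ)/def2-SVP in the gas phase, in electronic energy, between the minima at the two ends of the path.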